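Which bonds have to be made and which broken in `c1ccc([N-:7][N+:3]#[CH:2])cc1.c1coc([C:4]#[N:6])n1>>c1ccc(-[n:7]2[n:3][cH:2][n:6][c:4]2-c2ncco2)cc1`? Two bonds have to form, C2-N6 and N7-C4, and none breaks. As drawn, from left to right, this step is a 1,3-dipolar cycloaddition of a nitrile imine to a nitrile.

What does each molecule bring to those bonds? The nitrile imine is a chain of three atoms. N7 carries a phenyl ring and the formal negative charge, N3 carries the formal positive charge, and C2 carries one hydrogen and is triple-bonded to N3. The nitrile is an oxazole with a cyano group on the ring carbon that stands between the ring oxygen and the ring nitrogen. C4 is the carbon of that cyano group and N6 is its nitrogen, joined by a triple bond.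

Which ends meet? The two ends of the chain, C2 and N7, meet the two ends of the cyano group: C2 joins N6, and N7 joins C4.

What becomes of the two triple bonds? C2-N3 and N6-C4 are each drawn triple in the reactants, and each stands in the product as a bond of the new ring.

What is new in the product? It has a five-membered triazole ring of three nitrogens and two carbons, and it carries no formal charges. In that ring N7 bears the phenyl ring, C4 bears the oxazole ring, C2 bears its hydrogen, and N3 and N6 stand as bare ring nitrogens.

Geometries from B3LYP-D3(BJ)/def2-SVP; on them electronic energies in the gas phase, barriers from the separated molecules. This step's barrier is 9.5 kcal/mol at M06-2X/def2-TZVP and 7.4 kcal/mol at ωB97M-V/def2-TZVP: it moves by -2.1 kcal/mol. Its class, 39 steps computed alike, has a median of -2.0 kcal/mol for that change, with eight of ten from -2.3 kcal/mol to -1.3 kcal/mol: this step lies inside that span. What carries over to a next step computed alike is the barrier at M06-2X/def2-TZVP plus the class's median, with an allowance of 0.7 kcal/mol, as an estimate of the barrier at ωB97M-V/def2-TZVP: the sum lay that near in eight of ten or more of the steps counted. This step's own barriers, 9.5 kcal/mol at M06-2X/def2-TZVP and 7.4 kcal/mol at ωB97M-V/def2-TZVP, differ by 2.1 kcal/mol; adding the median gives 7.5 kcal/mol and leaves 0.1 kcal/mol: within the allowance. The 39 steps counted include this step.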